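`CC1=N[CH2:9][CH2:3][O:11]1` and `[H]/[N:12]=[C:8](C)/[C:1](C)=[C:5](/[OH:6])[NH2:13]` are the starting structures of the first reaction and of the second reaction, each a single neutral molecule. The first reaction starts from a five-membered ring with one nitrogen and one oxygen in it. The ring carbon that bears the methyl group is doubly bonded to the nitrogen and singly bonded to O11. From the nitrogen the ring continues through the methylene carbon C9 and the methylene carbon C3 back to O11, and H3 is one of the two hydrogens on C3. The whole change is drawn as `CC1=N[CH2:9][CH2:3][O:11]1>>C/C(=N/[CH3:9])[O+:11]=[CH-:3]`. H3 leaves C3 and arrives at the neighbouring carbon: C3-H3 breaks and C9-H3 forms. C9-C3 breaks, and with it the ring opens. C3-O11 rises to a double bond. The product `C/C(=N/[CH3:9])[O+:11]=[CH-:3]` is an open chain. C9, now with three hydrogens, is a methyl group on the imine nitrogen; the carbon-nitrogen double bond and the methyl group on its carbon are unchanged from the start. C3 keeps one hydrogen and one heavy neighbour, O11, and the drawing gives C3 a formal negative charge and O11 a formal positive charge. At the transition state three of the four named atoms form a ring, and a bond that changes lies outside it.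

The second reaction starts from an open-chain molecule whose backbone is C8, C1 and C5. C8 bears a methyl group and is doubly bonded to N12, an imine nitrogen with one hydrogen. C1 bears the other methyl group and is doubly bonded to C5. C5 bears two groups, the hydroxyl group with O6 and the amino group with N13. The change is drawn as `[H]/[N:12]=[C:8](C)/[C:1](C)=[C:5](/[OH:6])[NH2:13]>>[H]/[O+:6]=[C-:5]\[C:1]1(C)[NH:12][C:8]1(C)[NH2:13]`. The amino group moves along the chain: C5-N13 breaks and C8-N13 forms. C1-N12 forms, and a ring closes. C8-N12 drops to a single bond, C5-C1 drops to a single bond, and C5-O6 rises to a double bond. The product is `[H]/[O+:6]=[C-:5]\[C:1]1(C)[NH:12][C:8]1(C)[NH2:13]`. It holds a three-membered ring of two carbons and one nitrogen. The ring atoms are C1, C8 and N12; each ring carbon keeps its methyl group, C8 carries the amino group, and C1 carries C5. C5 has two neighbours left, C1 and O6, and is drawn with a formal negative charge beside a formal positive charge on O6, which keeps its hydrogen. At the transition state five of the six named atoms form a ring, and a bond that changes lies outside it.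

Read side by side, the drawings have several things in common. Each starting molecule holds a carbon-nitrogen double bond and an oxygen singly bonded to carbon, and each product ends in a carbon with a formal negative charge doubly bonded to an oxygen with a formal positive charge. They also part in several ways. A ring opens in the first reaction and a ring closes in the second reaction. The carbon-nitrogen double bond is kept in the first reaction and becomes a single bond in the second reaction. The group that moves is a hydrogen atom in the first reaction and an amino group in the second reaction. One bond forms and two break in the first reaction; two bonds form and one breaks in the second reaction. Is a hydrogen among the atoms whose bonds form or break, and how many molecules go in and come out? One or more of the bonds that form or break in the first reaction end at a hydrogen atom, in the second reaction none does; both start from one molecule and end as one.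

How high is each barrier, and what becomes of it from one kind of energy to the next? All barriers here stand at ωB97M-V/def2-TZVP on geometries from B3LYP-D3(BJ)/def2-SVP in the gas phase; each barrier is counted from the minimum at the reactant end of the path. The frequencies at B3LYP-D3(BJ)/def2-SVP give the zero-point and thermal terms; the temperature is 298.15 K. The first reaction's barrier in kcal/mol: electronic energy 89.0; with zero-point energy 84.2; enthalpy 84.2; free energy (harmonic, 1 atm) 84.5; free energy (low modes after Grimme, 1 M) 84.3. The barrier of the second reaction, kind by kind, in kcal/mol: 89.1 (electronic energy), 87.6 (with zero-point energy), 87.0 (enthalpy), 89.6 (free energy, harmonic, 1 atm), 88.6 (free energy, low modes after Grimme, 1 M). What does the zero-point energy do to each? In the calculation, adding zero-point energy moves the first reaction's barrier by -4.8 kcal/mol and the second reaction's by -1.5 kcal/mol: the first reaction's step is the lower by 3.3 kcal/mol. What does the step beyond the enthalpy bring? Going from enthalpy to free energy (harmonic, 1 atm) moves the second reaction's barrier by +2.6 kcal/mol and the first reaction's by +0.3 kcal/mol: the second reaction's step is the higher by 2.3 kcal/mol. Where do the two zero-point steps stand among computed reactions of their own kind? Among the 2,900 computed reactions from one molecule with a hydrogen among the atoms whose bonds form or break the zero-point step has a median of -3.7 kcal/mol and its first and last tenth at -5.5 kcal/mol and -2.6 kcal/mol: the first reaction's, -4.8 kcal/mol, lies between these two tenths. The second reaction's zero-point step, -1.5 kcal/mol, lies between the first and the last tenth of the 4,051 computed reactions from one molecule with no hydrogen among the atoms whose bonds form or break: median -1.8 kcal/mol, first and last tenth -3.3 kcal/mol and -0.8 kcal/mol. The fifth kind of energy refers to another standard state. Moving the standard state from 1 atm to 1 M leaves both free-energy barriers as they are: in each reaction one species goes in and one saddle point comes out. For the pair, the two barriers, within 1.0 kcal/mol of each other in electronic energy, lie 4.3 kcal/mol apart in free energy (low modes after Grimme, 1 M), the second reaction's the higher. How common is this among pairs of the same kind? As in 81 of 100 pairs of this kind, the reaction with a hydrogen among the atoms whose bonds form or break has the lower zero-point step.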